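Start with what the forecaster could see, and what it could not. It saw the reactant `[CH3:2][NH:5][CH:3](N)[CH:6](N)O`, the two products `[CH2:2]=[NH+:5][CH-:3]N` and `N[CH2:6]O`, and the list of bonds that change. It saw no energy, no length and no geometry from any calculation. You can read the same things off the drawings. H2 sits on the methyl carbon C2. N5 links C2 to C3, and C3 is joined to C6, the carbon that bears an amino group and a hydroxyl group. In this step C2-H2 breaks, C6-H2 forms and C6-C3 breaks. One fragment leaves with a formal negative charge on C3 and a formal positive charge on N5; the other fragment is drawn without formal charges.

What did the forecaster make of this? The forecaster reasoned that a charge-separated fragment with no medium around it would be costly. It reasoned that the step should therefore run strongly uphill, so that the transition state would look like the products. The forecaster argued that a cyclic hydrogen transfer releasing such a fragment should come at a high price, and the barrier it guessed followed from that. On the geometry, it expected C6-C3 to be well stretched at the saddle point, because the cleavage should be advanced before the charged fragment could exist. It expected C6-H2 to be close to made there. The forecaster concluded that the transition state would be late.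

Now turn to the calculation, beginning with geometry. How long is the carbon-carbon bond to begin with? The calculation gives C6-C3 measuring 1.55 Å at the reactant end of the path. At the top of the path the calculation gives C6-C3 measuring 2.61 Å at the transition state. On this length: the forecast of 2.20 Å for C6-C3 was 0.41 Å too short.

And the hydrogen on its way across? It starts from C2-H2 measuring 1.11 Å at the reactant end of the path, and the calculation then gives C2-H2 measuring 1.34 Å at the transition state. Toward its new partner the calculation gives C6-H2 measuring 1.47 Å. On this length: the forecast of 1.35 Å for C6-H2 was 0.12 Å too short, which counts as a hit. For reference, the finished bond in the product shows C6-H2 measuring 1.10 Å at the product end of the path.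

How high does the molecule have to go? A word on conventions before you read any energy: energies are given in electronic energy at ωB97M-V/def2-TZVP//B3LYP-D3(BJ)/def2-SVP in the gas phase, unless something else is named, and a barrier is counted from the minimum at the reactant end of the path. The calculation gives a reaction energy in electronic energy between the minima at the two ends of the path at ωB97M-V/def2-TZVP//B3LYP-D3(BJ)/def2-SVP in the gas phase that comes to 48.5 kcal/mol. For the climb itself the calculation gives a barrier in electronic energy above the minimum at the reactant end of the path at ωB97M-V/def2-TZVP//B3LYP-D3(BJ)/def2-SVP in the gas phase that comes to 77.0 kcal/mol. On the barrier: the blind forecast of 55.0 kcal/mol for the barrier in electronic energy above the minimum at the reactant end of the path at ωB97M-V/def2-TZVP//B3LYP-D3(BJ)/def2-SVP in the gas phase was 22.0 kcal/mol too low.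

Where on the way from reactant to products does the saddle point lie? You need a yardstick for that: by bond order is meant the Wiberg bond order in the IAO basis, by charge the IAO charge, at B3LYP-D3(BJ)/def2-SVP. By this yardstick, C6-C3 has made 77% of its change in bond order at the transition state, while C6-H2 has made 44% of its change in bond order. For the bond that gives up the hydrogen, C2-H2 has made 44% of its change in bond order. Over the whole set, the three forming and breaking bonds have made 55% of their change in bond order on average. On the position of the transition state: the blind forecast that the transition state would be late does not hold: the saddle point is central.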